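Notes to self on `C[CH2:4]C.C=[C-:5]/[NH+:3]=[N:1]\O>>C=[C:5]([NH:3][NH:1]O)[CH:4](C)C`. Start with what sits around the reacting atoms. In `C[CH2:4]C`, C4 is the middle carbon of propane: two methyl groups and H4 on it. In `C=[C-:5]/[NH+:3]=[N:1]\O`, C5 carries the formal negative charge and is double-bonded to a terminal methylene; its other neighbour is N3, which carries the formal positive charge and one hydrogen. N3 is double-bonded to N1, and N1 bears the hydroxyl group.

Now compare with the product `C=[C:5]([NH:3][NH:1]O)[CH:4](C)C`. C4-C5 forms, which puts the isopropyl group on C5. N1-H4 forms and C4-H4 breaks, so H4 moves from carbon to nitrogen. N1-N3 drops to a single bond. Both formal charges are gone in the drawn product. At the saddle point the reacting atoms C4, C5, N3, N1 and H4 form a ring of five atoms.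

The saddle point and the minima on both sides were optimised at B3LYP-D3(BJ)/def2-SVP; the other levels are single points on those geometries. Convention for the energies below: the level is B3LYP-D3(BJ)/def2-SVP in the gas phase and the energies are given in electronic energy, unless something else is named; a barrier is counted from the separated molecules.

Questions to keep open. How high is the barrier for this step? How does the number move when the level changes?

Shifts before absolute values. For the M06-2X level, set against B3LYP-D3(BJ)/def2-SVP, M06-2X/def2-TZVP//B3LYP-D3(BJ)/def2-SVP moves the barrier, counted from the separated molecules, by 0.2 kcal/mol, which counts as about the same, both in electronic energy in the gas phase. For the ωB97M-V level, set against B3LYP-D3(BJ)/def2-SVP, ωB97M-V/def2-TZVP//B3LYP-D3(BJ)/def2-SVP moves the barrier, counted from the separated molecules, by 0.2 kcal/mol, which counts as about the same, both in electronic energy in the gas phase.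

Then the barriers themselves, in that order of levels: the calculation gives that with the saddle point and the minima on both sides kept as optimised at B3LYP-D3(BJ)/def2-SVP, the barrier in electronic energy above the separated molecules in the gas phase comes to 33.8 kcal/mol at B3LYP-D3(BJ)/def2-SVP, 34.0 kcal/mol at M06-2X/def2-TZVP and 33.6 kcal/mol at ωB97M-V/def2-TZVP.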